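`C=[N:9][C:8](=O)[O:2][C:3](=C)C`

C3-N9, C3-O2 and C8-N9 are the bonds to make or break in `C=[N:9][C:8](=O)[O:2][C:3](=C)C>>C=[N:9][C:3](=C)C.O=[C:8]=[O:2]`: which is which?

A carbon-nitrogen bond forms, a carbon-nitrogen bond breaks, a carbon-oxygen bond breaks and a carbon-oxygen single bond becomes a double bond: this step and the other members of its class, steps that start from one molecule, taken from two public data sets and computed anew, share this pattern of bonds. Of a structure only the changing bonds, and which of them have an atom in common, decide on membership; 10 non-hydrogen atoms is the largest member's size.

What is the one reactant? It is an open chain of atoms. N9 carries a methylene group through a double bond and is joined by a single bond to the carbonyl carbon C8. C8 bears a doubly bonded oxygen as well as the singly bonded O2. O2 leads on to C3, a carbon that bears a methyl group and a methylene group joined to it by a double bond.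

Which bonds change, and how? C3-O2 breaks, C8-N9 breaks and C3-N9 forms. C8-O2 rises to a double bond.

Where do the reacting atoms stand at the saddle point? There C3, O2, C8 and N9 form a ring of four atoms.

What comes out of the step? Two molecules leave it. One is carbon dioxide, with C8 doubly bonded to O2 and to the other oxygen. The other is an open chain held by the new C3-N9 bond: C3 now bears N9 in place of O2, and N9 bears C3 in place of C8.

Geometries from B3LYP-D3(BJ)/def2-SVP; on them electronic energies in the gas phase, barriers from the minimum at the reactant end of the path.

Between B3LYP/def2-SVP and B3LYP-D3(BJ)/def2-SVP this step's barrier moves by -0.6 kcal/mol: from 47.4 kcal/mol to 46.8 kcal/mol. Its class, 128 steps computed alike, has a median of -0.9 kcal/mol for that change, with eight of ten from -2.0 kcal/mol to -0.4 kcal/mol: this step lies inside that span. The class moves by -0.9 kcal/mol in the median, by less than its allowance; on a single step the median may help or not; the barrier at B3LYP-D3(BJ)/def2-SVP of a next step computed alike is estimated by its barrier at B3LYP/def2-SVP with the class's median added, give or take 1.1 kcal/mol: the sum lay that near in eight of ten or more of the steps counted. Taken as it is, this step's barrier at B3LYP/def2-SVP misses the one at B3LYP-D3(BJ)/def2-SVP by 0.6 kcal/mol; with the median added it reads 46.5 kcal/mol and misses by 0.3 kcal/mol: within the allowance. The 128 steps counted include this step.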